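Let us begin with the ring of five atoms in which the bonds change, and write the step out on the board: `CC[N+:6](=[CH2:3])[O-:4].C/[CH:2]=[CH:8]\C1OCCO1>>CC[N:6]1[CH2:3][C@@H:8](C2OCCO2)[C@@H:2](C)[O:4]1`. As drawn, from left to right, this step is a 1,3-dipolar cycloaddition of a nitrone to an alkene. Reading from the left, the ring holds C3, N6 and O4 of one molecule, then C2 and C8 of the other. C3 carries two hydrogens and is double-bonded to N6, which bears the ethyl group and a formal plus charge. O4 carries the formal minus charge. C2 bears a methyl group, and C8 bears a five-membered ring with two oxygens. Two bonds form: C3-C8 and O4-C2. C3-N6 drops to a single bond, and C8-C2 drops to a single bond. The transition state we are looking at is endo, with methyl as the reference group.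

How high does that saddle point stand above the two molecules? And how far does the number we write for it move with the kind of energy, with the level, with the medium?

We need a convention on the board: unless something else is named, an energy here is an electronic energy at ωB97M-V/def2-TZVP on geometries from B3LYP-D3(BJ)/def2-SVP in the gas phase and a barrier is counted from the separated molecules. The calculation finds a barrier that comes to 11.3 kcal/mol in electronic energy above the separated molecules at ωB97M-V/def2-TZVP//B3LYP-D3(BJ)/def2-SVP in the gas phase.

Now we walk through the kinds of energy, beginning from that bare electronic energy. Next on the board goes a barrier that comes to 13.0 kcal/mol in electronic energy with zero-point energy above the separated molecules at ωB97M-V/def2-TZVP//B3LYP-D3(BJ)/def2-SVP in the gas phase. Beside it we write a barrier that comes to 12.3 kcal/mol in enthalpy above the separated molecules at ωB97M-V/def2-TZVP//B3LYP-D3(BJ)/def2-SVP in the gas phase. Then comes a barrier that comes to 26.7 kcal/mol in free energy (harmonic, 1 atm) above the separated molecules at ωB97M-V/def2-TZVP//B3LYP-D3(BJ)/def2-SVP in the gas phase. The treatment of low modes after Grimme gives each vibration an entropy between that of a harmonic oscillator and that of a free rotor, the closer to the rotor the softer the vibration, while zero-point energy and enthalpy stay harmonic. That treatment leaves us with a barrier that comes to 27.0 kcal/mol in free energy (low modes after Grimme, 1 atm) above the separated molecules at ωB97M-V/def2-TZVP//B3LYP-D3(BJ)/def2-SVP in the gas phase. The standard state is the remaining switch. We write a barrier that comes to 24.8 kcal/mol in free energy (harmonic, 1 M) above the separated molecules at ωB97M-V/def2-TZVP//B3LYP-D3(BJ)/def2-SVP in the gas phase, and beside it a barrier that comes to 25.1 kcal/mol in free energy (low modes after Grimme, 1 M) above the separated molecules at ωB97M-V/def2-TZVP//B3LYP-D3(BJ)/def2-SVP in the gas phase.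

Now we hold the geometries and change the level: the barrier in electronic energy above the separated molecules in the gas phase, always with the saddle point and the minima on both sides as optimised at B3LYP-D3(BJ)/def2-SVP, comes to 4.3 kcal/mol at B3LYP-D3(BJ)/def2-SVP, 15.2 kcal/mol at B3LYP/6-31G(d), 4.9 kcal/mol at B3LYP-D3(BJ)/6-31G(d), 9.4 kcal/mol at M06-2X/6-311+G(d,p) and 11.3 kcal/mol at ωB97M-V/def2-TZVP. Each entry also has its distance from the level of the geometries. With B3LYP-D3(BJ)/def2-SVP as the reference, B3LYP/6-31G(d)//B3LYP-D3(BJ)/def2-SVP gives a barrier, counted from the separated molecules, that is 10.9 kcal/mol higher, in electronic energy in the gas phase. On the next line of the board, with B3LYP-D3(BJ)/def2-SVP as the reference, B3LYP-D3(BJ)/6-31G(d)//B3LYP-D3(BJ)/def2-SVP moves the barrier, counted from the separated molecules, by no more than 0.6 kcal/mol, in electronic energy in the gas phase: the two values count as about the same. We close that row with one more comparison: with B3LYP-D3(BJ)/def2-SVP as the reference, M06-2X/6-311+G(d,p)//B3LYP-D3(BJ)/def2-SVP gives a barrier, counted from the separated molecules, that is 5.1 kcal/mol higher, in electronic energy in the gas phase.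

Last, we turn to continuum models, two for each of two solvents. For one solvent, the barrier, counted from the separated molecules, rises by 2.5 kcal/mol on the way from the gas phase into a conductor-like polarizable continuum model of toluene, at B3LYP-D3(BJ)/def2-SVP, in electronic energy, and the barrier, counted from the separated molecules, rises by 2.7 kcal/mol on the way from the gas phase into the SMD (solvation model based on density) continuum model of toluene, at B3LYP-D3(BJ)/def2-SVP, in electronic energy. For the other solvent, the barrier, counted from the separated molecules, rises by 4.6 kcal/mol on the way from the gas phase into a conductor-like polarizable continuum model of acetonitrile, at B3LYP-D3(BJ)/def2-SVP, in electronic energy, and the barrier, counted from the separated molecules, rises by 4.3 kcal/mol on the way from the gas phase into the SMD (solvation model based on density) continuum model of acetonitrile, at B3LYP-D3(BJ)/def2-SVP, in electronic energy.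

Where does the step lead? The step has a -29.2 kcal/mol reaction energy in electronic energy between the minima at the two ends of the path at ωB97M-V/def2-TZVP//B3LYP-D3(BJ)/def2-SVP in the gas phase. The step also has a -23.5 kcal/mol reaction energy in electronic energy between the minima at the two ends of the path at B3LYP-D3(BJ)/def2-SVP in the gas phase.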